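Which bonds have to be made and broken, and between which labelled atoms, in `COC(=O)c1ccc(C[CH2:3][C:7](=O)[CH:2]=[N+:5]=[N-:9])cc1>>COC(=O)c1ccc(C[CH2:3][CH:2]=[C:7]=O)cc1.[N:5]#[N:9]`? The step drawn here, read from left to right, is a Wolff rearrangement. You have one bond to make, C3-C2, and two to break, C3-C7 and C2-N5. What is the molecule on the left? It is a diazo ketone: C7 is the carbonyl carbon, and it carries its oxygen, the methylene carbon C3 and the diazo carbon C2. C2 holds one hydrogen and is bonded to N5, which bears the formal plus charge, while the terminal N9 bears the formal minus charge. And C3? It holds two hydrogens and a second methylene group, and that group joins it to a six-membered benzene ring with a methyl ester group in the para position. What happens at C2? N5 leaves it, taking N9 along, and C3 passes from C7 to C2. C7-C2 rises to a double bond, and C7 ends up with two double bonds, one to C2 and one to its oxygen. What are the two products? One is a ketene, in which C2 holds its hydrogen and C3. The other is a molecule of nitrogen, in which N5 and N9 are joined by a triple bond, where the reactant has them drawn with a double bond. A solvent model enters by single points alone, on the geometries optimised in the gas phase; the barriers told here are electronic energies, all at B3LYP-D3(BJ)/def2-SVP; as its zero a barrier has the reactant at its lowest located minimum. For this step the calculation gives a barrier of 43.0 kcal/mol in a conductor-like polarizable continuum model of acetonitrile and of 43.4 kcal/mol in the SMD (solvation model based on density) continuum model of acetonitrile; the shift with the change of model is +0.4 kcal/mol. Looking at all 110 counted steps of this class, the median shift of the barrier is +0.6 kcal/mol; eight of ten lie between +0.3 kcal/mol and +0.8 kcal/mol; this step belongs to those counted and lies within that span. Where a further step of this class comes in, the estimate of the barrier in the SMD model of acetonitrile is the value in the conductor-like model of acetonitrile plus 0.6 kcal/mol; that estimate has a margin of 0.3 kcal/mol, the farthest that the span runs from its median; such a margin leaves each model's own error aside. With this step's own numbers the rule reads 43.0 kcal/mol plus 0.6 kcal/mol, or 43.6 kcal/mol; in the SMD model of acetonitrile the calculation finds 43.4 kcal/mol; the gap, 0.2 kcal/mol, lies inside the margin; with nothing added the gap would be 0.4 kcal/mol. On the same geometries the more reliable ωB97M-V/def2-TZVP puts this step's gas-phase barrier 9.0 kcal/mol lower than B3LYP-D3(BJ)/def2-SVP does.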